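What could the forecaster see? It saw two structures, the bonds that change, the level and the medium. It saw no number from the calculation. I start from the same drawings.

Partner A is `C=[CH:8][NH2:5]`, which bears H5, N5, H8 and C8, and partner B is `N/[CH:9]=[CH:4]\O`, which bears C4 and C9. I read partner A atom by atom. N5 carries H5. C8 carries H8, is joined to N5 and shares a double bond with a methylene end. Partner B is short. C9 carries the amino group, C4 carries the hydroxyl group, and the two carbons share a double bond.

Now the traffic. H5 leaves N5 and goes to C9. H8 leaves C8 and goes to C4. So N5-H5 breaks and C8-H8 breaks, while C9-H5 forms and C4-H8 forms. N5-C8 rises to a double bond, and C4-C9 drops to a single bond. The reacting atoms make a ring of six atoms at the transition state. I commit to that picture.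

Next comes the forecaster's reasoning. The forecaster reasoned that the amino group would enrich C4 and the hydroxyl group would enrich C9. The forecaster concluded that neither carbon should be favoured as a taker of hydrogen. The forecaster expected a fairly synchronous transfer. The forecaster reasoned that the product side would lie higher in energy than the start. The forecaster argued that the strong carbon-hydrogen bond on partner A would add to the barrier. The forecaster expected a central transition state. The forecaster guessed a figure for the barrier. The forecaster guessed a length for C8-H8 and another for C9-H5.

Now the calculation, geometry before energy. The saddle point has a single imaginary frequency of 1144i cm-1. I take the carbon that gives up H8. The path opens with C8-H8 measuring 1.10 Å at the reactant end of the path, and the saddle point has C8-H8 measuring 1.27 Å at the transition state. The forecast of 1.45 Å for C8-H8 is 0.18 Å longer than the calculated value.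

I move to the carbon that takes H5. The path closes with C9-H5 measuring 1.10 Å at the product end of the path, and the optimised structure has C9-H5 measuring 1.23 Å at the transition state. The forecast of 1.40 Å for C9-H5 is 0.17 Å longer than the calculated value.

Two bonds of the ring remain. The saddle point has C4-H8 measuring 1.46 Å and N5-H5 measuring 1.49 Å.

Now I count the cost of reaching this shape. What follows is electronic energy at M06-2X/def2-TZVP on geometries from B3LYP-D3(BJ)/def2-SVP in the gas phase wherever nothing else is named, with each barrier counted from the complex of the two partners. I split the saddle point into its two partners. The electronic distortion energy of partner A at B3LYP-D3(BJ)/def2-SVP in the gas phase, 75.2 kcal/mol, is larger than that of partner B, 27.3 kcal/mol. Against that stands an electronic interaction energy of -47.9 kcal/mol between the two distorted partners at the transition state at B3LYP-D3(BJ)/def2-SVP in the gas phase. The 75.2 kcal/mol of electronic energy to distort partner A, the 27.3 kcal/mol of electronic energy to distort partner B and the electronic interaction energy of -47.9 kcal/mol between them add up to the barrier of 54.6 kcal/mol in electronic energy above the separated molecules at B3LYP-D3(BJ)/def2-SVP in the gas phase. The number I came for is a barrier in electronic energy above the complex of the two partners at M06-2X/def2-TZVP//B3LYP-D3(BJ)/def2-SVP in the gas phase that comes to 66.9 kcal/mol. The blind forecast of 40.0 kcal/mol for the barrier in electronic energy above the complex of the two partners at M06-2X/def2-TZVP//B3LYP-D3(BJ)/def2-SVP in the gas phase lies 26.9 kcal/mol under the calculated value. The two ends of the path are separated by a 10.2 kcal/mol reaction energy in electronic energy between the minima at the two ends of the path at M06-2X/def2-TZVP//B3LYP-D3(BJ)/def2-SVP in the gas phase.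

How do the frontier orbitals line up? The calculation places the HOMO of partner B at -4.9 eV at B3LYP-D3(BJ)/def2-SVP and the LUMO of partner A at 1.1 eV at B3LYP-D3(BJ)/def2-SVP. The gap from the HOMO of partner B to the LUMO of partner A at B3LYP-D3(BJ)/def2-SVP, 6.1 eV, is smaller than the gap from the HOMO of partner A to the LUMO of partner B at B3LYP-D3(BJ)/def2-SVP, 6.8 eV.

Now the electrons at the saddle point. By bond order is meant the Wiberg bond order in the IAO basis, by charge the IAO charge, at B3LYP-D3(BJ)/def2-SVP. Partner A has taken up 0.03 e of charge at the transition state, and partner B has given up 0.03 e of charge at the transition state. The travelling H5 enters with 0.25 e on H5 at the reactant end of the path and stands at 0.17 e on H5 at the transition state.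

I go round the ring. The breaking pair shows a C8-H8 bond order of 0.55 and an N5-H5 bond order of 0.31. The forming pair shows a C4-H8 bond order of 0.38 and a C9-H5 bond order of 0.62. The two heavy-atom bonds show an N5-C8 bond order of 1.49 and a C4-C9 bond order of 1.19.

Now the progress of each bond. C8-H8 has made 41% of its change in bond order, and N5-H5 has made 66% of its change in bond order. C4-H8 has made 41% of its change in bond order, and C9-H5 has made 65% of its change in bond order. With C9-H5 ahead of C4-H8, the transfer is less synchronous than the forecaster expected. The four forming and breaking bonds have made 53% of their change in bond order on average, and the saddle point has a synchronicity of 0.84 at the transition state. Along the path the bonds change in one stage. Where on the path does the saddle point stand? The blind forecast that the transition state would be central holds: the saddle point is central.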